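How do I read this step from its structures, and how far apart do its two reaction energies lie?

Begin with the drawing and the groups on its reacting atoms: `C1CC(CC[S@H+:3][SiH2-:4])C1>>C1CC(CC[S:3][SiH3:4])C1`.

The step drawn here, read from left to right, is a shift of a hydrogen from sulfur to silicon in the Lewis adduct of a silylene with a single thiol molecule, the second half of the insertion into the S-H bond, computed in the gas phase.

The left-hand molecule is neutral overall, with a formal positive charge on S3 and a formal negative charge on Si4. H3 stands on S3, and S3 also carries a two-carbon chain. That chain ends at a ring of four carbons. Si4 holds two hydrogens of its own on this side. On the right stands a neutral sulfide with a silyl group on its sulfur, and neither S3 nor Si4 has a formal charge there. Si4-H3 is the new bond on the product side, and S3-H3 is gone. Si4 carries three hydrogens in the product, the former H3 among them, and S3 carries none.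

Both reaction energies are differences between the reactant and the product, each at its lowest located minimum, product side less reactant side; energies, geometries and harmonic frequencies alike come from B3LYP-D3(BJ)/def2-SVP, gas phase; in this class one molecule becomes another.

For this step the calculation gives a reaction energy of -43.5 kcal/mol in electronic energy and of -42.7 kcal/mol with zero-point energy: its correction is +0.8 kcal/mol.

Every vibration keeps some energy even at absolute zero, its zero-point energy, and the correction is the change of that energy; as many molecules leave as entered, and what changes is how stiff the vibrations are.

Whatever the class, over 17,607 computed steps in which one molecule becomes another, the largest with 26 non-hydrogen atoms, the correction has a median of 0.0 kcal/mol, and four in five lie between -0.9 kcal/mol and +1.9 kcal/mol; so the rule by the count of molecules reads, for a step of no known class: its electronic reaction energy unchanged, with 1.9 kcal/mol as the margin.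

In this one class 141 steps are counted: median correction +0.8 kcal/mol, four fifths of them between +0.7 kcal/mol and +1.0 kcal/mol; this step's own correction lies inside that range.

Knowing the class sharpens the estimate: add 0.8 kcal/mol to the electronic reaction energy of a further step to reach the one with zero-point energy, margin 0.2 kcal/mol, and at least four in five of the counted corrections lie that near the median; what the margin covers is the correction's spread, not the error of a reaction energy.

Worked on this step, the rule by the count of molecules keeps -43.5 kcal/mol; the calculation has -42.7 kcal/mol; the two lie 0.8 kcal/mol apart, inside the count's margin of 1.9 kcal/mol.

With the class's median, -43.5 kcal/mol plus 0.8 kcal/mol, the estimate for this step, -42.7 kcal/mol, meets the computed value to the tenth; of the two the class's rule lands nearer.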